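In `CCO[C:4]1=[CH:13][CH2:12][CH2:9][CH:3]=[C:2]1C.Cl[C:5]#[CH:8]>>CCO[c:4]1[cH:13][cH:12][cH:9][cH:3][c:2]1C.Cl[CH:5]=[CH2:8]`, the bonds to be made are H12-C8 and H9-C5, and the bonds to be broken are H12-C12 and C9-H9. As drawn, from left to right, this step is a transfer of two hydrogens from a cyclohexadiene to an alkyne, drawn as one step. The cyclohexadiene `CCO[C:4]1=[CH:13][CH2:12][CH2:9][CH:3]=[C:2]1C` is a ring of six carbons in which C4-C13 and C3-C2 are drawn double, with C4 and C2 as ring neighbours. C4 carries the ethoxy group and C2 the methyl group. C12 and C9 are adjacent methylene carbons, each with two hydrogens: H12 stands on C12 and H9 on C9. The alkyne `[CH:8]#[C:5]Cl` has chlorine on C5 and one hydrogen on C8, the two carbons being joined by the triple bond C8-C5. H9 passes to C5 and H12 to C8. The ring of `CCO[c:4]1[cH:13][cH:12][cH:9][cH:3][c:2]1C` is a benzene ring: C12-C13, C12-C9 and C9-C3 gain double-bond character, and C4-C13 and C3-C2 cease to be localised double bonds. In `[CH2:8]=[CH:5]Cl`, chloroethene, C8-C5 is a double bond, C5 bears chlorine and the former H9, and C8 bears two hydrogens, one of them the former H12. The geometries come from B3LYP-D3(BJ)/def2-SVP; the barriers, electronic energies in the gas phase, count from the separated molecules. At B3LYP-D3(BJ)/def2-SVP this step's barrier is 22.2 kcal/mol, at ωB97M-V/def2-TZVP 33.1 kcal/mol: a move by +10.9 kcal/mol. Computed alike, 46 steps of its class show a median move of +11.0 kcal/mol; between +10.8 kcal/mol and +11.4 kcal/mol fall eight of ten moves: this step lies inside that span. For a next step of this class computed alike, add the class's median to its barrier at B3LYP-D3(BJ)/def2-SVP and allow 0.4 kcal/mol either way for the barrier at ωB97M-V/def2-TZVP: in eight of ten cases or more a counted step stayed within the allowance. Before anything is added, this step's two barriers stand 10.9 kcal/mol apart; the sum with the median, 33.2 kcal/mol, is 0.1 kcal/mol off, within the allowance. This step does not belong to the 46 steps counted.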